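How far off was a forecast made from the structures alone for this step, and in which direction?

Start with what the forecaster could see, and what not. It had the two structures, the bonds that change, the level and the medium. It had no number of the calculation. Here is the reaction as it was drawn: `COC(=O)[C:6]#[N+:1][N-:9]C.CC(C)(C)[C:5]#[CH:8]>>COC(=O)[c:6]1[n:1][n:9](C)[cH:8][c:5]1C(C)(C)C`.

As drawn, from left to right, this step is a 1,3-dipolar cycloaddition of a nitrile imine to an alkyne. Partner A is `C[N-:9][N+:1]#[C:6]C(=O)OC`, which bears N1, C6 and N9, and partner B is `[CH:8]#[C:5]C(C)(C)C`, which bears C5 and C8.

Let us read the labels patiently. In partner A the chain runs from C6 through N1 to N9. C6 carries the ester group, and N9 carries a methyl group. In partner B, C5 carries the tert-butyl group and C8 carries the terminal hydrogen. Two bonds form, C6-C5 and N9-C8, and they close a ring of five atoms in the product: C6, N1, N9, C8 and C5. The tert-butyl group and the ester group end up on neighbouring ring atoms.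

Now follow the forecaster. The forecaster reasoned that these two groups would meet at one of the forming bonds. It argued that this meeting should raise the barrier. The forecaster expected the same meeting to hold C6-C5 somewhat longer than otherwise. The forecaster thought that the ester group would make C6 the electrophilic end of the dipole, and that the alkyl-substituted alkyne would be the electron-rich partner. It reasoned that C8 going to nitrogen would be a poor electronic match, and that this should push the barrier up again. Even so, the carbon-carbon bond was expected to be slightly more advanced than N9-C8. The forecaster guessed a value for the barrier and one for each forming distance. The forecaster concluded that the transition state would be central.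

Now to the calculation, one question at a time. Which energies are we talking about? For all that comes, the level is ωB97M-V/def2-TZVP//B3LYP-D3(BJ)/def2-SVP in the gas phase, the energies are given in free energy (low modes after Grimme, 1 atm) and a barrier is counted from the complex of the two partners, unless something else is named. What shape does the path have? The path has a single stage. How much energy separates its two ends? The calculation puts the step at a -101.2 kcal/mol reaction energy at ωB97M-V/def2-TZVP//B3LYP-D3(BJ)/def2-SVP in the gas phase, in free energy (low modes after Grimme, 1 atm), between the minima at the two ends of the path.

And how high is the climb? The step has a barrier of 16.0 kcal/mol at ωB97M-V/def2-TZVP//B3LYP-D3(BJ)/def2-SVP in the gas phase, in free energy (low modes after Grimme, 1 atm), above the complex of the two partners. The blind forecast of 20.0 kcal/mol for the barrier in free energy (low modes after Grimme, 1 atm) above the complex of the two partners at ωB97M-V/def2-TZVP//B3LYP-D3(BJ)/def2-SVP in the gas phase came out 4.0 kcal/mol too high.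

Next, look at the orbitals of the two partners. The levels that face each other in one pairing are the HOMO of partner B at -7.3 eV at B3LYP-D3(BJ)/def2-SVP and the LUMO of partner A at -1.3 eV at B3LYP-D3(BJ)/def2-SVP. The opposite pairing has the HOMO of partner A at -6.5 eV at B3LYP-D3(BJ)/def2-SVP and the LUMO of partner B at 1.3 eV at B3LYP-D3(BJ)/def2-SVP. The gap from the HOMO of partner B to the LUMO of partner A at B3LYP-D3(BJ)/def2-SVP, 6.0 eV, is smaller than the gap from the HOMO of partner A to the LUMO of partner B at B3LYP-D3(BJ)/def2-SVP, 7.9 eV.

How long are the forming bonds at the saddle point? The optimised structure has a C6-C5 distance of 2.46 Å at the transition state. The forecast of 2.28 Å for C6-C5 came out 0.18 Å too short. The other forming bond has an N9-C8 distance of 2.32 Å. The forecast of 2.38 Å for N9-C8 came out 0.06 Å too long, which counts as a hit. For scale, the calculation gives a C6-C5 distance of 1.44 Å at the product end of the path and an N9-C8 distance of 1.37 Å.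

What about the electrons? For what comes next, charges are IAO charges and bond orders are Wiberg bond orders in the IAO basis, at B3LYP-D3(BJ)/def2-SVP. Partner A has two atoms that take up new bonds. One of them appears as N9 with a charge of -0.23 e at the reactant end of the path and N9 with a charge of -0.15 e at the transition state. Its other bonding atom appears as C6 with a charge of -0.07 e at the reactant end of the path and C6 with a charge of -0.05 e at the transition state. For the partners as wholes, the calculation assigns a net charge of 0.02 e on partner A at the transition state and a net charge of -0.02 e on partner B at the transition state.

Finally, how far have the bonds come? The forming bonds have a bond order of 0.21 for C6-C5 at the transition state and a bond order of 0.21 for N9-C8. The bonds already present in the partners show a bond order of 1.53 for N1-N9, a bond order of 2.00 for C6-N1 and a bond order of 2.63 for C5-C8. C6-C5 has made 16% of its change in bond order, and N9-C8 has made 16% of its change in bond order. C6-C5 and N9-C8 are about equally far along at the transition state. The blind forecast that the transition state would be central does not hold: this is an early transition state.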